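When the anisyl azide meets the alkyne of the substrate, which of the two new carbon-nitrogen bonds is the shorter one at the saddle point?

The reaction as drawn is `NC(NNc1c(C#N)c(nc(SC[C:6]#[CH:7])n1)-c1sccc1)=S.c1cc(OC)ccc1[N:1]=[N+:9]=[N-:2]>>N(Nc1nc(nc(-c2sccc2)c1C#N)SC[c:6]1[cH:7][n:1]([n:9][n:2]1)-c1ccc(cc1)OC)C(N)=S`.

Read left to right, the step is a cycloaddition of an azide to a terminal alkyne that gives the 1,4-triazole.

Begin with the reacting atoms. In the substrate, C6 and C7 are the two carbons of the triple bond. C7 carries a hydrogen. C6 carries a methylene group, and that methylene is tied through sulfur to a pyrimidine ring. The same ring also bears a cyano group, a thiophene ring and a hydrazine chain capped by a thiourea unit. In the anisyl azide, N1 is the nitrogen on the methoxyphenyl ring, N9 is the central nitrogen with the formal plus charge, and N2 is the terminal nitrogen with the formal minus charge.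

Now the other side of the arrow. The product holds a new five-membered ring of three nitrogens and two carbons. In it, C7 is bonded to N1 and C6 to N2. C7-N1 and C6-N2 are the new bonds, and the drawn structures show no bond breaking outright. The carbon with the hydrogen sits next to the nitrogen with the aryl group.

That leaves plain questions. How wide is each gap at the transition state? How much bond has built up across each one? What has become of the triple bond and of the azide's nitrogen chain there? How high does the barrier lie, and where does the step finish? The neural network potential OrbMol v2 produced the geometries and energies. The potential approximates ωB97M-V/def2-TZVPD. Energies and geometries both carry a correction from a small network trained on like steps at the potential's target DFT level.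

Take the distances. C6-N2 at the saddle, 2.16 Å, is longer than C7-N1, 2.10 Å. Set beside those, the new ring carries C7-N1 measuring 1.35 Å at the product end of the path and C6-N2 measuring 1.36 Å at the path's product end.

GFN2-xTB supplied the Wiberg bond orders and the charges.

Across the two gaps, the saddle point has a bond order of 0.27 for C7-N1 in the transition state and a bond order of 0.26 for C6-N2. The alkyne carbons show a bond order of 2.56 for C7-C6. The azide nitrogens show a bond order of 1.42 for N1-N9 and a bond order of 2.10 for N9-N2.

That leaves the energy.

For the figures here, values are gas-phase electronic energy, measured from the separated molecules. The reactants face a barrier of 16.8 kcal/mol. The overall step carries a reaction energy that comes to -75.0 kcal/mol between the separated, relaxed molecules of the two sides. The path began from a single starting conformer.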